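Note to self, aldehyde on a cyclopropane. A formyl group sits on a ring carbon, and that carbon's two neighbours in the ring are a methylene and a carbon bearing a hydroxyl group: `O=[CH:8][C@@H:7]1C[C@@H]1O>>[H][H].O=[C:8]=[C:7]1C[C@@H]1O`. By its class are meant the steps of two public data sets, computed anew, that share its pattern of bonds formed, broken and changed in order between the same elements.

Left side first: `O=[CH:8][C@@H:7]1C[C@@H]1O` is a three-membered carbon ring with two substituents and no formal charge anywhere. C7 is the ring carbon that bears the formyl group. Its four partners are C8, H7, the methylene and the hydroxyl-bearing carbon. C8 is the formyl carbon, and it holds the oxygen through a double bond, H8 and C7. H7 and H8 therefore stand on adjacent carbons, one hydrogen on each. The hydroxyl group and the methylene are bystanders in the drawn change: neither carries a reacting atom.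

Now the bonds. C7-H7 breaks and C8-H8 breaks in the same step, and H7-H8 forms, which gives dihydrogen, `[H][H]`. At the saddle point the reacting atoms form a ring of four atoms, running C7, C8, H8, H7. The other product is a ketene, `O=[C:8]=[C:7]1C[C@@H]1O`. C7-C8 rises to a double bond, C7 now bears no hydrogen and C8 bears just C7 and the oxygen. The three-membered ring stays closed in the drawing, with C7 now carrying its double bond outside the ring. C7 is drawn as a stereocentre in the aldehyde and is none in the ketene, while the hydroxyl-bearing carbon is drawn as one on both sides.

Gas phase, electronic energies, barriers from the minimum at the reactant end of the path; the geometries come from B3LYP-D3(BJ)/def2-SVP. This step's barrier reads 92.3 kcal/mol at B3LYP/def2-SVP and 91.8 kcal/mol at B3LYP-D3(BJ)/def2-SVP, a move by -0.5 kcal/mol. Over 89 steps of the class, computed alike, that change has a median of -0.6 kcal/mol; its middle eight tenths run from -1.2 kcal/mol to -0.2 kcal/mol: this step lies inside that span. A next step of this class computed alike: its barrier at B3LYP/def2-SVP plus the class's median, give or take 0.6 kcal/mol, is what to expect at B3LYP-D3(BJ)/def2-SVP: it held in eight of ten or more of these steps. On this step itself 92.3 kcal/mol with the median added gives 91.7 kcal/mol, 0.1 kcal/mol from the 91.8 kcal/mol at B3LYP-D3(BJ)/def2-SVP: within that allowance; without the median added the miss is 0.5 kcal/mol; this step is one of the 89 steps counted.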